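`CON(C)[CH:6]=[O:8].O=[CH2:9]`

Four atoms make up the ring at the saddle point of this step: C6, O8, C9 and H9. What does each of them have to do? The molecule `CON(C)[CH:6]=[O:8]` brings C6 and O8, joined by a double bond, and its partner `[CH2:9]=O` brings C9 with H9 attached. C6-H9 forms and C9-O8 forms. C9-H9 breaks, and C6-O8 drops to a single bond. The product is `CON(C)[CH2:6][O:8][CH:9]=O`, in which the former H9 is bonded to C6 and O8 links C6 to C9.

That much the drawings tell. They carry no energy, and a careful reader asks what any barrier for this step is worth. The saddle point and the minima on both sides were optimised at B3LYP-D3(BJ)/def2-SVP in the gas phase; every other level here is a single point on those structures. Two questions are open. How high is the barrier at the level that found the structures? And what do the other levels give for this saddle point?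

Barriers are counted from the separated molecules; unless something else is named they are given in electronic energy, in the gas phase, at B3LYP-D3(BJ)/def2-SVP. For the first question, the calculation gives the step a 48.2 kcal/mol barrier in electronic energy above the separated molecules at B3LYP-D3(BJ)/def2-SVP in the gas phase. A single point of the next kind brings a 51.3 kcal/mol barrier in electronic energy above the separated molecules at M06-2X/def2-TZVP//B3LYP-D3(BJ)/def2-SVP in the gas phase. The remaining single point brings a 52.2 kcal/mol barrier in electronic energy above the separated molecules at ωB97M-V/def2-TZVP//B3LYP-D3(BJ)/def2-SVP in the gas phase.

How far does each of these numbers stand from the first? In electronic energy in the gas phase, the change from B3LYP-D3(BJ)/def2-SVP to M06-2X/def2-TZVP//B3LYP-D3(BJ)/def2-SVP raises the barrier, counted from the separated molecules, by 3.1 kcal/mol. For the remaining level, in electronic energy in the gas phase, the change from B3LYP-D3(BJ)/def2-SVP to ωB97M-V/def2-TZVP//B3LYP-D3(BJ)/def2-SVP raises the barrier, counted from the separated molecules, by 4.0 kcal/mol.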